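`[CH:2]#[N+:7][CH2-:5].COC(=O)O[CH:6]=[C:9](C)C`

The bonds to be made join C2 and C5 of `[CH:2]#[N+:7][CH2-:5]` to C6 and C9 of `COC(=O)O[CH:6]=[C:9](C)C`, and the C6-C9 double bond drops to a single bond. What has to be known next is which atom pairs with which. As drawn, C2 carries one hydrogen and is triply bonded to N7, which has the positive charge. C5 is the methylene carbon with the negative charge. On the other molecule, C6 carries one hydrogen and the oxygen of the carbonate group, and C9 carries two methyl groups. The two alkene carbons are different, and two pairings are open.

Path 2 forms C2-C9 and C5-C6: `[CH:2]#[N+:7][CH2-:5].COC(=O)O[CH:6]=[C:9](C)C>>COC(=O)O[C@H:6]1[CH2:5][N:7]=[CH:2][C:9]1(C)C`. Path 1 forms C2-C6 and C5-C9: `[CH:2]#[N+:7][CH2-:5].COC(=O)O[CH:6]=[C:9](C)C>>COC(=O)O[C@@H:6]1[CH:2]=[N:7][CH2:5][C:9]1(C)C`. Each product is a five-membered ring with one carbon-nitrogen double bond. In `COC(=O)O[C@H:6]1[CH2:5][N:7]=[CH:2][C:9]1(C)C`, C6 is bonded to the methylene carbon C5. In `COC(=O)O[C@@H:6]1[CH:2]=[N:7][CH2:5][C:9]1(C)C`, C6 is bonded to C2, the carbon joined to N7 by the double bond.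

The drawings settle the connections and stop there. Three questions stay open. Does one new bond run ahead of its partner on either path? How high is each barrier? Do the numbers give any ground for naming one pairing over the other?

What has to be known for each pairing is the state of its two new bonds at the transition state, and progress needs a definition: by bond order is meant the Wiberg bond order in the IAO basis, by charge the IAO charge, at B3LYP-D3(BJ)/def2-SVP. Take path 2. C2-C9 stands at 26% of its change in bond order at the transition state of path 2, and C5-C6 stands at 26% of its change in bond order. Does that amount to a tie between the two bonds? In the calculation, at the transition state of path 2, C5-C6 and C2-C9 are about equally far along.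

The same question goes to the other pairing. C2-C6 stands at 26% of its change in bond order at the transition state of path 1, and C5-C9 stands at 26% of its change in bond order. The computed structures give the same kind of answer here: C2-C6 and C5-C9 are about equally far along at the transition state of path 1. Where along the reaction do these two saddle points stand? The calculation places them clearly: the transition state is early in both paths.

Now the heights, and the convention behind them: unless something else is named, an energy here is an electronic energy at ωB97M-V/def2-TZVP on geometries from B3LYP-D3(BJ)/def2-SVP in the gas phase and a barrier is counted from the separated molecules. Both paths start from the same two molecules, `C#[N+][CH2-]` and `COC(=O)OC=C(C)C`. How high is each barrier? In the calculation, the barrier in electronic energy above the separated molecules at ωB97M-V/def2-TZVP//B3LYP-D3(BJ)/def2-SVP in the gas phase on path 2, 10.7 kcal/mol, and that on path 1, 11.5 kcal/mol, are about the same. What separates the two figures? The barrier in electronic energy above the separated molecules at ωB97M-V/def2-TZVP//B3LYP-D3(BJ)/def2-SVP in the gas phase of path 1 and that of path 2 lie 0.8 kcal/mol apart, which counts as about the same. Can one pairing be named on these figures? Path 2 and path 1 lie too close to name a winner.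

A barrier describes the saddle point, and a careful reader still has to ask about the products. How do the two five-membered rings compare, each measured against the starting pair? The reaction energy in electronic energy between the separate, relaxed molecules of the two sides at ωB97M-V/def2-TZVP//B3LYP-D3(BJ)/def2-SVP in the gas phase on path 2, -75.8 kcal/mol, is lower than that on path 1, -73.9 kcal/mol.

What can be asked of the saddle points themselves? Charge is one thing to examine, atom by atom. For the two carbons that come from the molecule with the nitrogen, the two paths are about the same in the charge on C2 and the charge on C5, all at the transition state. The alkene carbons remain to be looked at, and here each path has its own pair of values. Path 2 shows a charge of 0.01 e on C9 at the transition state of path 2 and a charge of -0.02 e on C6. Path 1 shows a charge of 0.02 e on C6 at the transition state of path 1 and a charge of -0.03 e on C9.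

One check is left for the reader to weigh, and it concerns the barriers again. They can also be read at the level that supplied the geometries: the barrier in electronic energy above the separated molecules at B3LYP-D3(BJ)/def2-SVP in the gas phase on path 2, 8.0 kcal/mol, and that on path 1, 8.7 kcal/mol, are about the same.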